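One bond has to be made and one broken in `CC(=O)N(C)[C:9]1=[CH:8][CH:7]=[CH:6][C@@:4]1(C)[CH:1]=O>>CC(=O)N(C)[C:9]1=[C:4](C)[C@H:6]([CH:1]=O)[CH:7]=[CH:8]1`: C1-C6 forms and C1-C4 breaks. As drawn, from left to right, this step is a [1,5]-sigmatropic shift of an acyl group around a cyclopentadiene ring.

The reactant, `CC(=O)N(C)C1=CC=C[C@@]1(C)C=O`, is a five-membered carbon ring with two ring double bonds and one saturated ring carbon. The product, `CC(=O)N(C)C1=C(C)[C@H](C=O)C=C1`, has a five-membered carbon ring of the same atoms, again with two ring double bonds and one saturated ring carbon, but the saturated position has moved to the neighbouring ring atom.

C1 is the aldehyde carbon, and it keeps its hydrogen and its oxygen from one end of the step to the other. In the reactant, C4 is the saturated ring carbon. It is quaternary: it bears a methyl group and the aldehyde group, and its ring neighbours are C6 and C9. C6 is a ring carbon with one hydrogen, joined by a double bond to C7 in the reactant. In the product, C6 is the saturated ring carbon, bearing that same hydrogen and the aldehyde group, with C4 and C7 as its ring neighbours. C4 keeps its methyl group and becomes a ring alkene carbon. Both saturated centres are drawn with a defined configuration, C4 in the reactant and C6 in the product.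

The double bonds of the ring shift with the aldehyde group. C4-C9 rises to a double bond and C7-C8 rises to a double bond, while C6-C7 drops to a single bond and C8-C9 drops to a single bond. C7 and C8 each carry one hydrogen in both structures.

C9, the ring neighbour of C4 on the side away from C6, bears an amide nitrogen, and that nitrogen carries a methyl group and an acetyl group. This substituent stays on C9 throughout the step. The atom from which the aldehyde group departs therefore stands next to the carbon with the nitrogen substituent, and the atom at which it arrives stands next to the carbon with the methyl group, C4.

How far a bond has come means the share that it has made of its change in Wiberg bond order between the path's two ends; energies are electronic, at B3LYP-D3(BJ)/def2-SVP, in the gas phase, counted from the minimum at the reactant end of the path. This step's barrier is 13.7 kcal/mol and its reaction energy -1.5 kcal/mol. The saddle point in numbers: C1-C6 1.87 Å (bond order 0.44) and C1-C4 1.87 Å (bond order 0.45). The 97 steps of its class, computed alike, have a median of 50% for how far the two forming and breaking bonds have come at the saddle point, and eight of ten lie between 48% and 52%; here it is 49% on the mean: this step lies at the lower edge of that span, within a point of its end. Halved at the median of their reaction energies, -1.7 kcal/mol, these steps show a median of 49% at the saddle points of the half with the lower reaction energies and of 50% in the other half: within a point of each other: in this class the two halves do not part; this step is of the half with the higher reaction energies. Three classes computed alike, in the order of their median reaction energies, each with that median and with the median of how far the bonds have come at its saddle points: 229 steps of the kind a diimide reduction of an alkene: -71.4 kcal/mol, 21%; 68 steps of the kind a [2+2] cycloaddition of two ketenes to a cyclobutane-1,3-dione: -27.8 kcal/mol, 39%; this step's own class, 97 steps: -1.7 kcal/mol, 50%. On a next step of this step's class allow for 2 points to either side of the class's median: eight of ten or more of its steps lie within that.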